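`C=C[C:3]#[N+:2][O-:1].CC[C:4]#[C:9]C(=O)OC`

The ring of atoms in which the bonds change has five members at the saddle point, O1, N2 and C3 from one molecule and C4 and C9 from the other, in the reaction `C=C[C:3]#[N+:2][O-:1].CC[C:4]#[C:9]C(=O)OC>>C=C[c:3]1[n:2][o:1][c:9](C(=O)OC)[c:4]1CC`. The step drawn here, read from left to right, is a 1,3-dipolar cycloaddition of a nitrile oxide to an alkyne.

The nitrile oxide brings a chain of three reacting atoms. O1 carries a formal negative charge and a single bond to N2; N2 carries a formal positive charge and a triple bond to C3; C3 bears a vinyl group, whose carbon-carbon double bond lies outside the reacting atoms. The alkyne has its triple bond between C4 and C9. C4 bears an ethyl group. C9 bears a methyl ester group, attached through the carbonyl carbon. Both ends of the triple bond are therefore substituted. The five reacting atoms carry no hydrogen, and every hydrogen in the drawn equation stays on its carbon.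

Two bonds form between the molecules. C3-C4 is a new carbon-carbon bond, joining the carbon of the nitrile oxide to the alkyne carbon that bears the ethyl group. O1-C9 is a new carbon-oxygen bond, joining the oxygen of the nitrile oxide to the alkyne carbon that bears the ester group. Each of the two triple bonds of the reactants is reduced in the same step: written with alternating bonds, the product has C3-N2 as a double bond, and C4-C9 drops to a double bond as well.

What is new in the product is a neutral five-membered ring with oxygen and nitrogen as neighbours, carrying the vinyl, ethyl and ester groups on its three carbons.

Counted from the separated molecules; in this class two molecules meet at the saddle point; all at B3LYP-D3(BJ)/def2-SVP, geometries and harmonic frequencies too, as ideal gases at 298.15 K and 1 atm each. Added here are the changes in zero-point energy and thermal enthalpy and the entropy term, which is minus the temperature times the change in entropy. In electronic energy 11.9 kcal/mol, in free energy 25.5 kcal/mol: this reaction's correction comes to +13.6 kcal/mol. The entropy term alone comes to +13.2 kcal/mol: at the saddle point two molecules move as one unit, and free motion has turned into vibration. In the 118 reactions counted for this class the median correction is +13.4 kcal/mol, four in five from +11.8 kcal/mol to +15.2 kcal/mol; here it lies inside that range. Among these reactions a correction of +13.4 kcal/mol brought the electronic barrier to the one in free energy, within a margin of 1.8 kcal/mol, in at least four cases in five. This reaction's own sum, 25.3 kcal/mol, misses the computed 25.5 kcal/mol by 0.2 kcal/mol: inside the margin.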